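Could you walk me through what happens in `CCC(=O)[C:5]1=[C:3](OC)[CH2:7][C:9](=O)[O:4][CH2:8]1>>CCC(=O)[C:5]([C:3](OC)=[CH2:7])=[CH2:8].O=[C:9]=[O:4]`?

Gladly, and let us begin with the drawing on the left, before any energy enters. The drawn ring has six members. Walk around it from C5: C5 is double-bonded to C3, C3 is bonded to the methylene carbon C7, C7 to the carbonyl carbon C9, C9 to the ring oxygen O4, O4 to the methylene carbon C8, and C8 back to C5. C5 carries the ketone side chain, and C3 carries the methoxy group. Both carbons of the ring double bond therefore have a substituent, while the two methylene carbons C7 and C8 sit next to them and each also touches the ester unit made of C9 and O4.

Now compare the two sides of the arrow. On the right stand a diene and carbon dioxide, so the ester unit has to leave the ring. Two bonds break for that: C7-C9 and C8-O4. In the drawing, C7-C3 rises to a double bond, C5-C8 rises to a double bond, C3-C5 drops to a single bond, and O4-C9 rises to a double bond.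

As drawn, from left to right, this step is a retro-hetero-Diels-Alder loss of carbon dioxide from a 3,6-dihydro-2-pyranone to a diene.

Before any numbers, it helps to hear what a forecaster expected from these structures alone. The forecaster expected both bonds to stretch over a single transition state, in one stage with no intermediate. The forecaster reasoned that breaking C8-O4 first would put a partial negative charge on O4 and a partial positive charge on C8. It reasoned that the carbonyl of the departing carbon dioxide would spread the negative charge. It thought the positive charge on C8 would be allylic through C5 and C3 and would gain support from the methoxy group on C3. It argued that breaking C7-C9 first would build charge on a carbonyl carbon and on C7 with no comparable support. It expected the ketone on C5 to oppose the positive charge slightly, but it judged that the methoxy group would win out. The forecaster concluded that C8-O4 would change before C7-C9. It expected the transition state to sit roughly midway along the path. It expected this polar support to lower the barrier somewhat.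

Now to the calculation, walking the path from the reactant end to the product end. What follows is electronic energy at B3LYP-D3(BJ)/def2-SVP in the gas phase wherever nothing else is named, with each barrier counted from the minimum at the reactant end of the path. The bond orders are of Wiberg's kind, in the IAO basis and the charges are IAO charges. Two lengths are worth watching the whole way, C7-C9 and C8-O4, and beside each length its bond order. 27% into the stretch of the path in which the bonds change, the electronic energy at B3LYP-D3(BJ)/def2-SVP in the gas phase stands at 27.4 kcal/mol above the minimum at the reactant end of the path; C7-C9 is 1.58 Å long (bond order 0.86), C8-O4 is 1.94 Å long (0.58).

Now go up to the top of the path. The climb comes out as a 34.1 kcal/mol barrier in electronic energy above the minimum at the reactant end of the path at B3LYP-D3(BJ)/def2-SVP in the gas phase. Beside it stands a 37.7 kcal/mol barrier in electronic energy above the minimum at the reactant end of the path at ωB97M-V/def2-TZVP//B3LYP-D3(BJ)/def2-SVP in the gas phase. On the height of that top, the blind forecast of 33.0 kcal/mol for the barrier in electronic energy above the minimum at the reactant end of the path at B3LYP-D3(BJ)/def2-SVP in the gas phase came out 1.1 kcal/mol too low, which counts as a hit.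

Where on the path does this top lie? The transition state comes at 52% of the stretch of the path in which the bonds change. What do the two bonds look like at that spot? 52% into the stretch of the path in which the bonds change, the electronic energy at B3LYP-D3(BJ)/def2-SVP in the gas phase stands at 34.1 kcal/mol above the minimum at the reactant end of the path; C7-C9 is 1.73 Å long (bond order 0.66), C8-O4 is 2.26 Å long (0.24). The blind forecast that the transition state would be central holds: judged by how far the bond changes have come, the transition state is central.

Do the two bonds change together, or one after the other? At the transition state, C8-O4 is further along than C7-C9. Bond by bond, C8-O4 is half changed at 36% of the stretch of the path in which the bonds change, and C7-C9 is half changed at 64% of that stretch. On the sequence, the blind forecast that C8-O4 would change before C7-C9 along the path holds: along the path C7-C9 lags behind C8-O4. Regarding the form of the whole path, the forecast that the path would run in one stage holds: the path has a single stage.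

Take one more look, past the top, at the same two lengths and bond orders. 97% into the stretch of the path in which the bonds change, the electronic energy at B3LYP-D3(BJ)/def2-SVP in the gas phase stands at 17.6 kcal/mol above the minimum at the reactant end of the path; C7-C9 is 2.36 Å long (bond order 0.10), C8-O4 is 2.58 Å long (0.02). The point at 97% of that stretch is not the path's end: its energy stands 16.8 kcal/mol above the minimum at the product end of the path. Overall the step carries a reaction energy of 0.8 kcal/mol in electronic energy between the minima at the two ends of the path at B3LYP-D3(BJ)/def2-SVP in the gas phase.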